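Which groups sit on the reacting atoms? The reaction as drawn is `CC[N:3]=[N+:4]=[N-:6].N#C[C:8](C#N)=[CH2:1]>>CC[N:3]1[N:4]=[N:6][CH2:1][C:8]1(C#N)C#N`. N3 carries the ethyl group, N4 bears the formal positive charge, and N6 bears the formal negative charge at the free end of the chain of three nitrogens. C8 carries two cyano groups, and C1 is a methylene end joined to it by a double bond. N3-C8 and N6-C1 form, while N3-N4 and C8-C1 each drop to a single bond. The drawn product holds a five-membered ring.

As drawn, from left to right, this step is a 1,3-dipolar cycloaddition of an azide to an alkene.

What barrier would the structures alone suggest? The forecaster reasoned that the two cyano groups would make C1 the most electrophilic carbon of the alkene, and it mistook N6 for the nucleophilic end, which in an azide is the substituted nitrogen, here N3. From that premise it reasoned that pairing N6 with C1 should lower the barrier against azide additions to simple alkenes. The forecaster expected a barrier all the same, since the azide would have to bend and the alkene would have to pyramidalize at C8.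

And what of the energy of the whole step? The forecaster reasoned that two pi bonds would be exchanged for two new single bonds. It expected the step to release energy. The forecaster judged that nitrogen-nitrogen and carbon-nitrogen single bonds would be weaker than carbon-carbon ones, which should keep the release below that of a carbon-carbon cycloaddition.

How high is the barrier? A number needs its frame first: unless something else is named, an energy here is an electronic energy at ωB97M-V/def2-TZVP on geometries from B3LYP-D3(BJ)/def2-SVP in the gas phase and a barrier is counted from the separated molecules. The calculation gives a barrier that comes to 15.9 kcal/mol above the separated molecules, in electronic energy at ωB97M-V/def2-TZVP//B3LYP-D3(BJ)/def2-SVP in the gas phase. Concerning this height, the blind forecast of 14.0 kcal/mol for the barrier in electronic energy above the separated molecules at ωB97M-V/def2-TZVP//B3LYP-D3(BJ)/def2-SVP in the gas phase was 1.9 kcal/mol too low, which counts as a hit.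

From where is the climb counted? The two partners also form a complex, and that complex is a starting point of its own. The same saddle point then stands at a barrier that comes to 20.9 kcal/mol above the complex of the two partners, in electronic energy at ωB97M-V/def2-TZVP//B3LYP-D3(BJ)/def2-SVP in the gas phase.

What do other levels give on the same geometries? The geometries' own level offers a barrier that comes to 9.8 kcal/mol above the separated molecules, in electronic energy at B3LYP-D3(BJ)/def2-SVP in the gas phase. With B3LYP-D3(BJ)/def2-SVP as the reference, B3LYP-D3(BJ)/6-31G(d)//B3LYP-D3(BJ)/def2-SVP moves the barrier, counted from the separated molecules, by no more than 0.7 kcal/mol, in electronic energy in the gas phase: the two values count as about the same. With B3LYP-D3(BJ)/def2-SVP as the reference, PBE0-D3(BJ)/def2-SVP//B3LYP-D3(BJ)/def2-SVP gives a barrier, counted from the separated molecules, that is 1.5 kcal/mol lower, in electronic energy in the gas phase.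

Where does the step lead? The step delivers a reaction energy that comes to -24.1 kcal/mol between the separate, relaxed molecules of the two sides, in electronic energy at ωB97M-V/def2-TZVP//B3LYP-D3(BJ)/def2-SVP in the gas phase. The blind forecast of -31.0 kcal/mol for the reaction energy in electronic energy between the separate, relaxed molecules of the two sides at ωB97M-V/def2-TZVP//B3LYP-D3(BJ)/def2-SVP in the gas phase was 6.9 kcal/mol too low. The path shows a reaction energy that comes to -17.9 kcal/mol between the minima at the two ends of the path, in electronic energy at ωB97M-V/def2-TZVP//B3LYP-D3(BJ)/def2-SVP in the gas phase. The same path also has a reaction energy that comes to -12.0 kcal/mol between the minima at the two ends of the path, in electronic energy at B3LYP-D3(BJ)/def2-SVP in the gas phase.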